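`C[c:1]1[cH:3][n:2][cH:5][n:4]1O`

Note to self: read the drawing slowly on this one. A methyl group sits on C1 and a hydroxy group on N4, and these two atoms are bonded to each other in a five-membered aromatic ring; C3 and C5 each carry one hydrogen, and N2 carries nothing beyond its ring bonds. The step as drawn: `C[c:1]1[cH:3][n:2][cH:5][n:4]1O>>C/[C:1]([CH:3]1[N:2]=[CH:5]1)=[N:4]\O`. The steps classed with this one are steps that start from one molecule, taken from two public data sets and computed anew; they share one pattern of bonds with it: a carbon-carbon bond forms, an aromatic carbon-nitrogen bond breaks, two aromatic carbon-nitrogen bonds become double bonds, an aromatic carbon-carbon bond becomes a single bond and an aromatic carbon-nitrogen bond becomes a single bond. In the steps of one class the same bonds change and the same ones share an atom; the members have at most 9 non-hydrogen atoms.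

The reactant is a single molecule, and its ring runs C1, C3, N2, C5, N4 and back to C1. C5 is the carbon between the two nitrogens, and C3 is the carbon between C1 and N2. On the product side there is one new sigma link and one lost. C5-C3 forms, joining the two ring carbons that bear hydrogen. N4-C5 breaks, which opens the five-membered ring. Four bonds change order as drawn. C1-C3 drops to a single bond, and C3-N2 drops to a single bond. N4-C1 rises to a double bond, and C5-N2 rises to a double bond. New in the product is a three-membered ring of C3, N2 and C5. There, C3 bears a hydrogen and C1 as its substituent, C5 bears a hydrogen, and N2 bears nothing outside the ring. Outside that ring, C1 bears the methyl group, and N4 bears the hydroxy group.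

In this class one molecule passes through the saddle point; level, geometries and harmonic frequencies: B3LYP-D3(BJ)/def2-SVP; an ideal gas, 298.15 K, 1 atm; barriers count from the minimum at the reactant end of the path. The Gibbs free energy of activation is the electronic barrier plus the changes in zero-point energy and thermal enthalpy, plus the entropy term, which is minus the temperature times the change in entropy. In free energy the barrier of this step reads 95.0 kcal/mol, in electronic energy 99.1 kcal/mol: they differ by the correction, -4.1 kcal/mol. A lone molecule gives up neither its translation nor much of its rotation on the way up, so the entropy term stays small: -0.5 kcal/mol. Four in five of 51 counted steps of the class show a correction from -5.1 kcal/mol to -3.2 kcal/mol, median -4.2 kcal/mol; this step's correction lies inside that range. The rule to carry over: electronic barrier less 4.2 kcal/mol gives the barrier in free energy, within 1.0 kcal/mol for at least four in five counted steps. Tried on this step: 99.1 kcal/mol with 4.2 kcal/mol taken off comes to 94.9 kcal/mol; the calculation gives 95.0 kcal/mol: 0.1 kcal/mol off, inside the margin.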